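`C[c:5]1[n:4][n:7](C(F)(F)F)[c:8](=O)[o:2]1>>C[C:5]#[N+:4][N-:7]C(F)(F)F.O=[C:8]=[O:2]`

`C[c:5]1[n:4][n:7](-c2ccc(Cl)cc2)[c:8](=O)[o:2]1>>C[C:5]#[N+:4][N-:7]c1ccc(Cl)cc1.O=[C:8]=[O:2]`

The two reactions shown share their class: either one, taken from left to right as drawn, is a loss of carbon dioxide from a 1,3,4-oxadiazol-2(3H)-one to a nitrile imine.

The trifluoromethyl member and the 4-chlorophenyl member differ at one position, N7, which carries a trifluoromethyl group in the former and a 4-chlorophenyl group in the latter. On the left-hand side of each reaction stands one molecule, built on a five-membered ring of two nitrogens, two carbons and one oxygen. In that ring, O2 links C5 and C8, N4 links C5 and N7, and C8 carries a carbonyl oxygen. On the right-hand side stand two molecules: carbon dioxide, made up of C8, O2 and the carbonyl oxygen, and an open chain in which C5, N4 and N7 are joined in a row, with a positive formal charge on N4 and a negative one on N7. In both members, C5-O2 and N7-C8 break. C8-O2 rises to a double bond, and C5-N4, drawn as a double bond in the ring, stands as a triple bond on the right-hand side. The changed group sits directly on N7, an atom whose bond to C8 is lost, and on the right-hand side it is still bonded to N7, now the atom with the negative formal charge. In the 4-chlorophenyl member, a carbon of the phenyl ring is the atom bonded to N7, and the chlorine stands further off.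

Two reaction energies within 1.0 kcal/mol of each other are too close to call; otherwise the more negative one is named as the lower; one definition serves both members: right-hand side less left-hand side, taken between the separate, relaxed molecules of the two sides; the level B3LYP-D3(BJ)/def2-SVP and the gas phase are common to the four reaction energies; structures are not part of the comparison: reactants and products are those of B3LYP-D3(BJ)/def2-SVP, and so are the harmonic frequencies; free energy is meant at 298.15 K, with each molecule as an ideal gas at 1 atm; both reactions split one molecule into two; the entropy gained with the new free motion enters only the free energy, with a minus sign.

Taken in electronic energy, the reaction energy is 35.8 kcal/mol in the trifluoromethyl member's case and 44.4 kcal/mol in the 4-chlorophenyl member's, so that the trifluoromethyl member lies 8.6 kcal/mol lower.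

For the reaction energy in free energy the calculation returns 19.3 kcal/mol for the trifluoromethyl member and 28.0 kcal/mol for the 4-chlorophenyl member: the trifluoromethyl member is lower in reaction energy by 8.7 kcal/mol.

On paper, the 4-chlorophenyl member's reaction forwards and the trifluoromethyl member's backwards add up to an exchange, whose energy is the 4-chlorophenyl member's reaction energy less the trifluoromethyl member's.

As the kind of energy changes, the trifluoromethyl member's reaction energy shifts by -16.5 kcal/mol, the 4-chlorophenyl member's by -16.4 kcal/mol; the difference was +8.6 kcal/mol and becomes +8.7 kcal/mol: a change of 0.1 kcal/mol.

For this class the count runs over 86 pairs, which draw on 41 reactions: this change of the kind of energy shifts a reaction energy by 16.4 kcal/mol and the difference within a pair by 0.3 kcal/mol, median sizes; in eight pairs out of ten the difference changes by at most 0.7 kcal/mol; for the 49 pairs that can be ranked in electronic energy, the ranking in free energy is the same in 44, reversed in none and too close to call in 5; this pair was itself counted.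

Looking ahead to the next pair of this class, the difference in electronic energy is kept as the estimate in free energy, with 0.7 kcal/mol either way covering eight cases out of ten; the ranking is kept in 44 of 49 ranked pairs; single reaction energies are shifted at least twice as much, 16.4 kcal/mol against 0.3 kcal/mol in the median; the 0.7 kcal/mol reflects how the differences scatter, not how accurate the harmonic treatment is.

Held against that rule, this pair's difference changes by 0.1 kcal/mol, within the rule's 0.7 kcal/mol; the trifluoromethyl member stays the lower member, in electronic energy and in free energy.

How often such an estimate holds was counted on some computed cases of the class; for further cases it may hold less often.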